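Look at what sits on the reacting atoms in `CC[CH:7]=[C:4]=O.CCC(C)=[C:5]=[O:8]>>CC/C(C)=[C:5]1\[C@@H:7](CC)[C:4](=O)[O:8]1`. What do you find on the left? You find two ketenes, each with a carbon joined to an oxygen by one double bond and to a further carbon by another. Take the first partner. C7 carries an ethyl group and one hydrogen, and its neighbour C4 carries nothing besides C7 and its oxygen. Now take the second partner. C5 stands between O8 and a carbon that bears an ethyl group and a methyl group and no hydrogen at all.

Where do these atoms end up? Read the right-hand side and you will see that C7 is now bonded to C5 and C4 is now bonded to O8. So two bonds form in the same step. What does that do to the drawing? The product has a four-membered ring, made of three carbons and one oxygen. And what becomes of the double bonds of the partners? C7-C4 drops to a single bond, and C5-O8 drops to a single bond. You can see that the first ketene gives up the double bond between its two carbons, while the second gives up the double bond between carbon and oxygen.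

What stays as it was? C4 keeps its own oxygen as a carbonyl group, and with O8 beside it that carbon is now part of a cyclic ester. C5 keeps its double bond to the carbon with the ethyl and methyl groups, and this double bond stands outside the ring. C7 keeps its hydrogen and its ethyl group, and the drawing gives it a defined configuration.

No structure was relaxed in a solvent: each number there rests on single points at the gas-phase geometries and is set against the gas phase; energies are electronic, at B3LYP-D3(BJ)/def2-SVP, the barrier counted from the complex of the two partners; 0.5 kcal/mol or less counts as about the same. For this step the calculation finds a barrier of 22.1 kcal/mol in the gas phase. The conductor-like model lowers the barrier by 6.7 kcal/mol in acetonitrile and lowers it by 3.5 kcal/mol in toluene. SMD lowers the barrier by 6.4 kcal/mol in acetonitrile and lowers it by 2.7 kcal/mol in toluene. The two continuum models part most for toluene: SMD gives a barrier 0.8 kcal/mol higher than the conductor-like model. By charge is meant the IAO charge. The labelled atoms are C7, the ethyl-bearing carbon of the first ketene, C4, its carbonyl carbon, C5, the carbonyl carbon of the second ketene, and O8, the oxygen on C5; C7-C5 and C4-O8 form, while C7-C4 and C5-O8 each drop to a single bond. The labelled atoms bear about as much charge, whatever its sign, at the transition state as at the reactant end of the path. Take 100 steps computed alike whose labelled atoms bear about as much charge, signs aside, at the transition state: acetonitrile in the conductor-like model lowers the barrier in 51 of them, leaves it about the same in 33 and raises it in 16; this step is among the 51 with the lower barrier; in SMD acetonitrile lowers this step's barrier.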